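At the reactant end of the path stands one anion, `CC(C)(C(=O)[O-])C(=O)c1ccncc1`. Its labelled form is `C[C:5](C)([C:4](=[O:1])[O-:8])[C:7](c1ccncc1)=[O:6]`. C5 is a carbon with four carbon neighbours: two methyl groups, C4 and C7. C4 is the carboxylate carbon, joined to O1 and O8, and O8 bears the formal negative charge as drawn. C7 is the ketone carbon, double-bonded to O6 and joined to a six-membered pyridine ring at the ring carbon opposite the nitrogen. C5 carries no hydrogen. The step as drawn is `C[C:5](C)([C:4](=[O:1])[O-:8])[C:7](c1ccncc1)=[O:6]>>C[C:5](C)=[C:7](c1ccncc1)[O-:6].[C:4](=[O:1])=[O:8]`. As drawn, from left to right, this step is a loss of carbon dioxide from a beta-keto carboxylate.

Two products stand on the right. One is the anion `C[C:5](C)=[C:7]([O-:6])c1ccncc1`, in which C5 and C7 are joined by a double bond and O6 bears the formal negative charge. The other is neutral carbon dioxide, `[O:1]=[C:4]=[O:8]`, made up of C4, O1 and O8. Reading the two sides against each other, C4-C5 breaks. C5-C7 rises to a double bond, C7-O6 drops to a single bond, and O8-C4 rises to a double bond. C4-O1 is drawn double on both sides, and the pyridine ring is drawn alike on both sides. What the drawing leaves open is how the energy and C4-C5 run along the path.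

For the energies, unless something else is named, barriers are counted from the minimum at the reactant end of the path and given in electronic energy, in a conductor-like polarizable continuum model of water, at B3LYP-D3(BJ)/ma-def2-SVP (with p functions on hydrogen); the geometries were optimised in that medium too. For the bonds, by bond order is meant the Wiberg bond order in the IAO basis. Along the path the bonds change in one stage.

The pair to look at is C4 and C5, on the stretch in which the bonds change. Once 23% of the stretch of the path in which the bonds change lies behind, the electronic energy at B3LYP-D3(BJ)/ma-def2-SVP (with p functions on hydrogen) in a conductor-like polarizable continuum model of water has come to 5.4 kcal/mol above the minimum at the reactant end of the path; C4-C5 measures 1.70 Å (bond order 0.77). How far along the stretch does C4-C5 reach the midpoint of its change? C4-C5 is half changed at 56% of the stretch of the path in which the bonds change. Where does the transition state for breaking C4-C5 lie? The transition state lies at 88% of that stretch. How far has C4-C5 changed in bond order at that transition state? At the transition state the breaking bond stands at 88% of its change in bond order; under 40% counts as early and over 60% as late, so it is late; the per cent of the stretch measures something else, the place on the way.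

C4 and C5 are again the atoms to read at that place. Once 88% of the stretch of the path in which the bonds change lies behind, the electronic energy at B3LYP-D3(BJ)/ma-def2-SVP (with p functions on hydrogen) in a conductor-like polarizable continuum model of water has come to 21.4 kcal/mol above the minimum at the reactant end of the path; C4-C5 measures 2.58 Å (bond order 0.12). The computed step has a reaction energy of 20.5 kcal/mol in electronic energy between the minima at the two ends of the path at B3LYP-D3(BJ)/ma-def2-SVP (with p functions on hydrogen) in a conductor-like polarizable continuum model of water. How high is the barrier? The calculation gives a barrier of 21.4 kcal/mol in electronic energy above the minimum at the reactant end of the path at B3LYP-D3(BJ)/ma-def2-SVP (with p functions on hydrogen) in a conductor-like polarizable continuum model of water, beside a barrier of 23.6 kcal/mol in electronic energy above the minimum at the reactant end of the path at ωB97M-V/def2-TZVP//B3LYP-D3(BJ)/ma-def2-SVP (with p functions on hydrogen) in a conductor-like polarizable continuum model of water.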